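Start at the reactant end of the path, before any bond has started to change, with the whole reaction drawn out and its reacting atoms labelled: `CC(=O)[C:7]#[N+:9][O-:6].C[C:8]#[C:5]C1CCC1>>CC(=O)[c:7]1[n:9][o:6][c:5](C2CCC2)[c:8]1C`. The step drawn here, read from left to right, is a 1,3-dipolar cycloaddition of a nitrile oxide to an alkyne.

As a bench chemist I read the drawing one molecule at a time. On the left of the arrow stand two separate molecules. One of them, `CC(=O)[C:7]#[N+:9][O-:6]`, is the nitrile oxide. Its reacting part is a chain of three atoms, C7, N9 and O6: C7 is joined to N9 by a triple bond, and N9 is joined to O6 by a single bond. N9 carries the formal plus charge and O6 the formal minus charge. C7 bears an acetyl group: the carbon of a ketone carbonyl is bonded directly to C7, and that carbonyl carbon also carries a methyl group.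

The other molecule, `C[C:8]#[C:5]C1CCC1`, is the alkyne, and both ends of its triple bond C8-C5 are substituted. C8 bears a methyl group. C5 bears a cyclobutyl group, a saturated ring of four carbons attached through one of its ring carbons. Neither alkyne carbon carries a hydrogen.

The labels say where the new connections go, and there are two of them. C7-C8 forms, joining the end carbon of the nitrile oxide to the alkyne carbon with the methyl group. O6-C5 forms, joining the oxygen to the alkyne carbon with the cyclobutyl group. No bond is drawn as breaking: N9 stays attached to both C7 and O6, and C8 stays attached to C5. C7-N9 and C8-C5 are drawn as triple bonds on the left and as bonds of a ring on the right.

The product, `CC(=O)[c:7]1[n:9][o:6][c:5](C2CCC2)[c:8]1C`, is neutral as drawn and has a five-membered ring running C7, N9, O6, C5, C8 and back to C7. Around that ring, C7 keeps the acetyl group, C8 keeps the methyl group and C5 keeps the cyclobutyl group. The acetyl group and the four-membered ring are drawn alike on both sides of the arrow.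

At the saddle point of the path, the reacting atoms form a ring of five atoms.

Counted from the complex of the two partners, the energies are electronic, at B3LYP-D3(BJ)/def2-SVP in the gas phase; how far a bond has come is measured by the share made of its change in Wiberg bond order from end to end of the path. 17.3 kcal/mol up to the saddle point, -75.5 kcal/mol from end to end of the path. The saddle point has C7-C8 at 2.27 Å (bond order 0.25) and O6-C5 at 2.47 Å (bond order 0.15). The 158 steps of its class, computed alike, have a median of 18% for how far the two forming bonds have come at the saddle point, and eight of ten lie between 16% and 20%; here it is 17% on the mean: this step lies at the lower edge of that span, within a point of its end. Cut in two at their median reaction energy, -76.0 kcal/mol, these steps part so: the more downhill half has its saddle points at a median of 17%, the other half at 19%: in this class the bonds have come less far at the saddle points of the more downhill steps; this step is of the less downhill half. Three classes, computed alike and ordered by their median reaction energies, each with that median and, behind it, the median of how far the bonds have come at its saddle points: this step's class, 158 steps: -76.0 kcal/mol, 18%; a 1,3-dipolar cycloaddition of an azide to an alkene, 507 steps: -20.3 kcal/mol, 35%; a loss of dihydrogen from a five-membered ring (a 1,4-elimination across the ring), 189 steps: +10.5 kcal/mol, 47%. On a next step of this step's class allow for 2 points to either side of the class's median: eight of ten or more of its steps lie within that; less far the more downhill that next step is.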